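In the step `C/[N:4]=[CH:1]/[O:2][c:5]1ncc(-c2ccc(C#N)cc2)cn1>>C[N:4]([CH:1]=[O:2])[c:5]1ncc(-c2ccc(C#N)cc2)cn1`, the bond C5-N4 forms and the bond C5-O2 breaks. C5 is the ring carbon between the two ring nitrogens, and it carries O2 on the left of the arrow and N4 on the right. The methyl group stays on N4, and the cyanophenyl group stays on its ring carbon. In the same step O2-C1 rises to a double bond and C1-N4 drops to a single bond. The step drawn here, read from left to right, is a Chapman rearrangement.

The structures come from one level: the saddle point and the minima on both sides were optimised at B3LYP-D3(BJ)/def2-SVP in the gas phase, and every other level is a single point on those structures. Three questions are open. How high does the saddle point stand above the reactant at each level? What reaction energy does each level give? How far does each barrier lie from the one at the level of the geometries?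

The barrier comes first. Unless the sentence names something else, read every energy as electronic energy at B3LYP-D3(BJ)/def2-SVP in the gas phase and every barrier as measured from the reactant at its lowest located minimum. Moving C5 from O2 to N4 costs a barrier of 32.5 kcal/mol in electronic energy above the reactant at its lowest located minimum at B3LYP-D3(BJ)/def2-SVP in the gas phase. The first of the other levels gives a barrier of 33.9 kcal/mol in electronic energy above the reactant at its lowest located minimum at B3LYP/6-31G(d)//B3LYP-D3(BJ)/def2-SVP in the gas phase. The second of them returns a barrier of 33.3 kcal/mol in electronic energy above the reactant at its lowest located minimum at B3LYP-D3(BJ)/6-31G(d)//B3LYP-D3(BJ)/def2-SVP in the gas phase. The third arrives at a barrier of 33.4 kcal/mol in electronic energy above the reactant at its lowest located minimum at B3LYP-D3(BJ)/def2-TZVP//B3LYP-D3(BJ)/def2-SVP in the gas phase. For the fourth, the saddle point stands at a barrier of 30.7 kcal/mol in electronic energy above the reactant at its lowest located minimum at PBE0-D3(BJ)/def2-TZVP//B3LYP-D3(BJ)/def2-SVP in the gas phase. The fifth closes the line with a barrier of 33.1 kcal/mol in electronic energy above the reactant at its lowest located minimum at ωB97X-D/6-311+G(d,p)//B3LYP-D3(BJ)/def2-SVP in the gas phase.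

Now the reaction energies, level by level in the same order. The level of the geometries has a reaction energy that comes to -28.1 kcal/mol in electronic energy between the reactant and the product, each at its lowest located minimum at B3LYP-D3(BJ)/def2-SVP in the gas phase. The first single point yields a reaction energy that comes to -24.7 kcal/mol in electronic energy between the reactant and the product, each at its lowest located minimum at B3LYP/6-31G(d)//B3LYP-D3(BJ)/def2-SVP in the gas phase. The second has a reaction energy that comes to -26.2 kcal/mol in electronic energy between the reactant and the product, each at its lowest located minimum at B3LYP-D3(BJ)/6-31G(d)//B3LYP-D3(BJ)/def2-SVP in the gas phase. The third gives a reaction energy that comes to -25.4 kcal/mol in electronic energy between the reactant and the product, each at its lowest located minimum at B3LYP-D3(BJ)/def2-TZVP//B3LYP-D3(BJ)/def2-SVP in the gas phase. The fourth comes out with a reaction energy that comes to -26.1 kcal/mol in electronic energy between the reactant and the product, each at its lowest located minimum at PBE0-D3(BJ)/def2-TZVP//B3LYP-D3(BJ)/def2-SVP in the gas phase. The fifth ends on a reaction energy that comes to -26.9 kcal/mol in electronic energy between the reactant and the product, each at its lowest located minimum at ωB97X-D/6-311+G(d,p)//B3LYP-D3(BJ)/def2-SVP in the gas phase.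

What remains is the distance of each barrier from the value at the level of the geometries, again in the same order. For the first single point, from B3LYP-D3(BJ)/def2-SVP to B3LYP/6-31G(d)//B3LYP-D3(BJ)/def2-SVP the barrier, counted from the reactant at its lowest located minimum, rises by 1.4 kcal/mol; both barriers are in electronic energy in the gas phase. For the second, from B3LYP-D3(BJ)/def2-SVP to B3LYP-D3(BJ)/6-31G(d)//B3LYP-D3(BJ)/def2-SVP the barrier, counted from the reactant at its lowest located minimum, moves by 0.8 kcal/mol: the two values count as about the same; both barriers are in electronic energy in the gas phase. For the third, from B3LYP-D3(BJ)/def2-SVP to B3LYP-D3(BJ)/def2-TZVP//B3LYP-D3(BJ)/def2-SVP the barrier, counted from the reactant at its lowest located minimum, moves by 0.9 kcal/mol: the two values count as about the same; both barriers are in electronic energy in the gas phase. For the fourth, from B3LYP-D3(BJ)/def2-SVP to PBE0-D3(BJ)/def2-TZVP//B3LYP-D3(BJ)/def2-SVP the barrier, counted from the reactant at its lowest located minimum, falls by 1.8 kcal/mol; both barriers are in electronic energy in the gas phase. For the fifth, from B3LYP-D3(BJ)/def2-SVP to ωB97X-D/6-311+G(d,p)//B3LYP-D3(BJ)/def2-SVP the barrier, counted from the reactant at its lowest located minimum, moves by 0.6 kcal/mol: the two values count as about the same; both barriers are in electronic energy in the gas phase.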